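Cyclopropyl member: `CO[C:3]([O:5][C@@H:2](C1CC1)[CH:4]=[CH2:7])=[CH2:6]>>CO[C:3](=[O:5])[CH2:6][CH2:7]/[CH:4]=[CH:2]/C1CC1`. Ethoxy member: `CCO[C@H:2]([CH:4]=[CH2:7])[O:5][C:3](OC)=[CH2:6]>>CCO/[CH:2]=[CH:4]/[CH2:7][CH2:6][C:3](OC)=[O:5]`. The pair shown is made of two reactions of a single class: each time, from left to right as drawn, a Claisen-type [3,3]-sigmatropic rearrangement of an allyl vinyl or allyl aryl ether, sulfide or amine.

One change separates the two: the group on C2 is a three-membered carbon ring in the cyclopropyl member, joined through a ring carbon, and an ethoxy group in the ethoxy member, joined through its oxygen. Left-hand side, both members: one open-chain ether, with O5 linking C2 to C3. C2 carries C4, which is double-bonded to C7, and C3 carries a methoxy group and is double-bonded to C6. Right-hand side, both members: one open-chain methyl ester, with C3 as its carbonyl carbon and O5 as its carbonyl oxygen. The carbon chain reads C3, C6, C7, C4, C2, with C6 and C7 as methylene carbons. The right-hand side has a C6-C7 bond that the left-hand side lacks, and the O5-C2 bond is gone. C3-O5 rises to a double bond, and so does C2-C4. C6-C3 drops to a single bond, and so does C4-C7. On the left-hand side the changed group stands directly on C2, the carbon bonded to O5, which is an atom whose bonds change. On the right-hand side it stands on C2 as well, now an alkene carbon of the C2-C4 double bond.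

Reactants and products keep the structures optimised at B3LYP-D3(BJ)/def2-SVP, at whichever level their energy is computed; a difference of 1.0 kcal/mol or less is too close to call; above that, the lower reaction energy is the more negative or less positive one; one definition serves both members: right-hand side less left-hand side, taken between the reactant and the product, each at its lowest located minimum; the four reaction energies are electronic energies, computed for the gas phase. The cyclopropyl member has a reaction energy of -34.9 kcal/mol at M06-2X/def2-TZVP, the ethoxy member one of -34.2 kcal/mol: too close to call, the difference being 0.7 kcal/mol. The cyclopropyl member's reaction energy at ωB97M-V/def2-TZVP amounts to -36.8 kcal/mol, the ethoxy member's to -35.7 kcal/mol: the cyclopropyl member is lower in reaction energy by 1.1 kcal/mol. Subtracting the cyclopropyl member's reaction energy from the ethoxy member's gives the energy of a formal exchange: the ethoxy member's reaction forwards, the cyclopropyl member's backwards. Between M06-2X/def2-TZVP and ωB97M-V/def2-TZVP the shifts in reaction energy are -1.9 kcal/mol for the cyclopropyl member, -1.5 kcal/mol for the ethoxy member; the difference reads +0.7 kcal/mol at M06-2X/def2-TZVP and +1.1 kcal/mol at ωB97M-V/def2-TZVP and so changes by 0.4 kcal/mol. The count for this class covers 1,459 pairs built from 1,490 reactions: by size, reaction energies shift by 2.6 kcal/mol in the median and differences change by 0.3 kcal/mol; eight in ten differences change by no more than 0.5 kcal/mol; 1,037 pairs can be ranked at M06-2X/def2-TZVP, and at ωB97M-V/def2-TZVP the ranking is unchanged in 982, reversed in none and lost, as too close, in 55; this pair is one of the pairs counted for the class. For a pair of the class that was not counted, no correction is applied: the difference at M06-2X/def2-TZVP is taken over at ωB97M-V/def2-TZVP, and eight times out of ten that misses by 0.5 kcal/mol or less; of the 1,037 ranked pairs the ranking survives in 982; one reaction energy alone shifts by 2.6 kcal/mol in the median, at least double the 0.3 kcal/mol of a difference; what is measured is the change of level, not the error of either level. The rule, applied to this pair, misses by 0.4 kcal/mol, within the 0.5 kcal/mol allowed; at M06-2X/def2-TZVP no lower member can be named, while at ωB97M-V/def2-TZVP the cyclopropyl member lies lower.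

How often such an estimate holds was counted on some computed cases of the class; for further cases it may hold less often.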